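`COC[C:8](=[CH2:4])[CH2:6][O:2][CH-:5][c:1]1ccccc1`

I start with the groups on the reacting atoms. C5 carries the negative charge, a phenyl ring through C1, and the ether oxygen O2. O2 leads to the allylic methylene C6. C6 sits on C8, and C8 also carries the methoxymethyl group and a double bond to the methylene end C4.

I write the step down: `COC[C:8](=[CH2:4])[CH2:6][O:2][CH-:5][c:1]1ccccc1>>COC[C:8]([CH2:4][C@H:5]([O-:2])[c:1]1ccccc1)=[CH2:6]`.

C4-C5 forms. C6-O2 breaks. C8-C6 rises to a double bond, and C4-C8 drops to a single bond. O2 ends up as the charged atom.

The step drawn here, read from left to right, is a [2,3]-Wittig rearrangement.

How high should the climb be? The forecaster reasoned that the phenyl ring on C5 would spread the negative charge and leave the reactant comfortable. It reasoned that the carbanion would have to pyramidalize as the new bond formed, and that this would raise the barrier. It argued that charge would slide onto O2 as C6-O2 stretched, and that oxygen would hold that charge better. It assumed that a compact cyclic transition state would ease the passage, and that an isolated anion would reorganize at no cost from its surroundings.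

And the end of the step? The forecaster judged the swap of a carbon-oxygen sigma bond for a carbon-carbon one to be roughly a wash. It expected the gain to come from a carbon-centred anion becoming an alkoxide. The alkene should simply relocate and stay equally substituted.

Now I need real energies, so I fix the terms. Unless something else is named, an energy here is an electronic energy at ωB97M-V/def2-TZVP on geometries from B3LYP-D3(BJ)/def2-SVP in the gas phase, and a barrier is counted from the reactant at its lowest located minimum.

The calculation gives a 7.4 kcal/mol barrier in electronic energy above the reactant at its lowest located minimum at ωB97M-V/def2-TZVP//B3LYP-D3(BJ)/def2-SVP in the gas phase. On that climb, the blind forecast of 11.0 kcal/mol for the barrier in electronic energy above the reactant at its lowest located minimum at ωB97M-V/def2-TZVP//B3LYP-D3(BJ)/def2-SVP in the gas phase was 3.6 kcal/mol too high.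

I commit to that saddle point and change only the kind of energy. The zero-point correction brings a 6.4 kcal/mol barrier in electronic energy with zero-point energy above the reactant at its lowest located minimum at ωB97M-V/def2-TZVP//B3LYP-D3(BJ)/def2-SVP in the gas phase.

Enthalpy is next, with a 6.2 kcal/mol barrier in enthalpy above the reactant at its lowest located minimum at ωB97M-V/def2-TZVP//B3LYP-D3(BJ)/def2-SVP in the gas phase. Going from electronic energy to enthalpy at B3LYP-D3(BJ)/def2-SVP in the gas phase lowers the barrier, counted from the reactant at its lowest located minimum, by 1.2 kcal/mol.

The free energy of activation is the difference in free energy between the saddle point and the reactant, and it is the quantity that enters a rate constant. Here I find a 6.8 kcal/mol barrier in free energy (harmonic, 1 atm) above the reactant at its lowest located minimum at ωB97M-V/def2-TZVP//B3LYP-D3(BJ)/def2-SVP in the gas phase. Going from electronic energy to free energy (harmonic, 1 atm) at B3LYP-D3(BJ)/def2-SVP in the gas phase moves the barrier, counted from the reactant at its lowest located minimum, by 0.6 kcal/mol, which counts as about the same.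

The treatment of the low modes is the next choice, and it yields a 6.6 kcal/mol barrier in free energy (low modes after Grimme, 1 atm) above the reactant at its lowest located minimum at ωB97M-V/def2-TZVP//B3LYP-D3(BJ)/def2-SVP in the gas phase.

The standard state is the last choice. The harmonic treatment then yields a 6.8 kcal/mol barrier in free energy (harmonic, 1 M) above the reactant at its lowest located minimum at ωB97M-V/def2-TZVP//B3LYP-D3(BJ)/def2-SVP in the gas phase. The treatment of the low modes yields a 6.6 kcal/mol barrier in free energy (low modes after Grimme, 1 M) above the reactant at its lowest located minimum at ωB97M-V/def2-TZVP//B3LYP-D3(BJ)/def2-SVP in the gas phase.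

Now I keep the geometries and change the method. With the saddle point and the minima on both sides kept as optimised at B3LYP-D3(BJ)/def2-SVP, the barrier in electronic energy above the reactant at its lowest located minimum in the gas phase comes to 3.0 kcal/mol at B3LYP-D3(BJ)/def2-SVP, 2.0 kcal/mol at B3LYP-D3(BJ)/def2-TZVP, 6.7 kcal/mol at M06-2X/6-311+G(d,p), 7.1 kcal/mol at M06-2X/6-31G(d) and 7.4 kcal/mol at ωB97M-V/def2-TZVP.

I set each one against the starting point in turn. In electronic energy in the gas phase, the change from B3LYP-D3(BJ)/def2-SVP to B3LYP-D3(BJ)/def2-TZVP//B3LYP-D3(BJ)/def2-SVP moves the barrier, counted from the reactant at its lowest located minimum, by 1.0 kcal/mol, which counts as about the same. In electronic energy in the gas phase, the change from B3LYP-D3(BJ)/def2-SVP to M06-2X/6-311+G(d,p)//B3LYP-D3(BJ)/def2-SVP raises the barrier, counted from the reactant at its lowest located minimum, by 3.7 kcal/mol. In electronic energy in the gas phase, the change from B3LYP-D3(BJ)/def2-SVP to M06-2X/6-31G(d)//B3LYP-D3(BJ)/def2-SVP raises the barrier, counted from the reactant at its lowest located minimum, by 4.1 kcal/mol.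

That leaves where the step leads.

The path ends with a -24.7 kcal/mol reaction energy in electronic energy between the minima at the two ends of the path at B3LYP-D3(BJ)/def2-SVP in the gas phase.

It also ends with a -29.8 kcal/mol reaction energy in electronic energy between the minima at the two ends of the path at ωB97M-V/def2-TZVP//B3LYP-D3(BJ)/def2-SVP in the gas phase.

The two sides show a -32.3 kcal/mol reaction energy in electronic energy between the separate, relaxed molecules of the two sides at ωB97M-V/def2-TZVP//B3LYP-D3(BJ)/def2-SVP in the gas phase.

The blind forecast of -30.0 kcal/mol for the reaction energy in electronic energy between the separate, relaxed molecules of the two sides at ωB97M-V/def2-TZVP//B3LYP-D3(BJ)/def2-SVP in the gas phase was 2.3 kcal/mol too high.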